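How high is the barrier of this step, and how much does its number depend on the level of theory?

Let us begin with the drawing: `CC(C)(C)[N+:9](=[CH2:4])[O-:2].CS[C:3]#[C:8]C>>CS[C:3]1=[C:8](C)[CH2:4][N:9](C(C)(C)C)[O:2]1`. On the left, N9 carries a tert-butyl group and the formal positive charge. It is bonded to the methylene end C4 and to O2, which bears the formal negative charge. In the second molecule, the triple bond C8-C3 has a methylthio group on C3 and a methyl group on C8.

On the right, C4-C8 and O2-C3 are the two new bonds, and they close a ring of five atoms: C3, C8, C4, N9 and O2. C4-N9 drops to a single bond, and C8-C3 is drawn as a double bond in the product. The step drawn here, read from left to right, is a 1,3-dipolar cycloaddition of a nitrone to an alkyne.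

The saddle point of this step and the minima on both sides were optimised at B3LYP-D3(BJ)/def2-SVP, and each other level here is a single point on those optimised structures. Two questions are open now. How high does the saddle point stand at each level? And how many kcal/mol lie between the level of the optimisation and each single point?

Start with the level of the optimisation. Unless something else is named, barriers are counted from the separated molecules and given in electronic energy, in the gas phase, at B3LYP-D3(BJ)/def2-SVP. For this step the calculation gives a barrier of 8.1 kcal/mol above the separated molecules, in electronic energy at B3LYP-D3(BJ)/def2-SVP in the gas phase. The first single point keeps the basis set of the optimisation, and it brings a barrier of 11.6 kcal/mol above the separated molecules, in electronic energy at ωB97X-D/def2-SVP//B3LYP-D3(BJ)/def2-SVP in the gas phase. The second single point has a basis set of its own, and it brings a barrier of 14.1 kcal/mol above the separated molecules, in electronic energy at ωB97X-D/6-311+G(d,p)//B3LYP-D3(BJ)/def2-SVP in the gas phase.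

What of the two ends of the path? The calculation has a reaction energy that comes to -47.7 kcal/mol between the separate, relaxed molecules of the two sides, in electronic energy at B3LYP-D3(BJ)/def2-SVP in the gas phase. The first single point brings a reaction energy that comes to -52.4 kcal/mol between the separate, relaxed molecules of the two sides, in electronic energy at ωB97X-D/def2-SVP//B3LYP-D3(BJ)/def2-SVP in the gas phase. The second single point brings a reaction energy that comes to -47.4 kcal/mol between the separate, relaxed molecules of the two sides, in electronic energy at ωB97X-D/6-311+G(d,p)//B3LYP-D3(BJ)/def2-SVP in the gas phase.

Now set each single point beside the level of the optimisation, in the order used so far. For the first, in electronic energy in the gas phase, the change from B3LYP-D3(BJ)/def2-SVP to ωB97X-D/def2-SVP//B3LYP-D3(BJ)/def2-SVP raises the barrier, counted from the separated molecules, by 3.5 kcal/mol. For the second, in electronic energy in the gas phase, the change from B3LYP-D3(BJ)/def2-SVP to ωB97X-D/6-311+G(d,p)//B3LYP-D3(BJ)/def2-SVP raises the barrier, counted from the separated molecules, by 6.0 kcal/mol.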